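In `CN(C)C(=O)[CH:7]=[N+:4]=[N-:8].C[C:9]#[C:1]C=O>>CN(C)C(=O)[C@@H:7]1[N:4]=[N:8][C:9](C)=[C:1]1C=O` the bonds to make are C7-C1 and N8-C9, and both are new. On the left, C7 carries a hydrogen and the dimethylamide group and is doubly bonded to N4, which is doubly bonded to the terminal nitrogen N8. C9 carries a methyl group, C1 carries the aldehyde group, and those two carbons share a triple bond. Joining C7 to C1 and N8 to C9 closes a ring of five atoms: C7, N4, N8, C9, C1. C7-N4 drops to a single bond in that ring. C1-C9, triple on the left, is drawn double on the right. N4-N8 is drawn double on both sides.

The step drawn here, read from left to right, is a 1,3-dipolar cycloaddition of a diazo compound to an alkyne.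

Open questions for my later self. How high is the barrier at the level that found the structures? What does the reaction energy come to there? And how far do those two numbers differ at other levels, on the same structures?

The saddle point and the minima on both sides were optimised at B3LYP-D3(BJ)/def2-SVP, and every other level in these notes is a single point on those structures. The setting, unless another is named: electronic energy, B3LYP-D3(BJ)/def2-SVP, the gas phase, with a barrier measured from the separated molecules. Start at the geometry's own level. The step has a barrier of 13.2 kcal/mol above the separated molecules, in electronic energy at B3LYP-D3(BJ)/def2-SVP in the gas phase. For the full step from left to right, there is a reaction energy of -52.1 kcal/mol between the separate, relaxed molecules of the two sides, in electronic energy at B3LYP-D3(BJ)/def2-SVP in the gas phase.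

Now keep the basis set and change the method. The same structures carry a barrier of 22.1 kcal/mol above the separated molecules, in electronic energy at B3LYP/def2-SVP//B3LYP-D3(BJ)/def2-SVP in the gas phase. From left to right, the calculation has a reaction energy of -44.2 kcal/mol between the separate, relaxed molecules of the two sides, in electronic energy at B3LYP/def2-SVP//B3LYP-D3(BJ)/def2-SVP in the gas phase. Going from B3LYP-D3(BJ)/def2-SVP to B3LYP/def2-SVP//B3LYP-D3(BJ)/def2-SVP, in electronic energy in the gas phase, raises the barrier, counted from the separated molecules, by 8.9 kcal/mol.

Back to the method of the optimisation, this time with a different basis set. The climb comes out as a barrier of 17.3 kcal/mol above the separated molecules, in electronic energy at B3LYP-D3(BJ)/def2-TZVP//B3LYP-D3(BJ)/def2-SVP in the gas phase. The two sides of the step are separated by a reaction energy of -44.8 kcal/mol between the separate, relaxed molecules of the two sides, in electronic energy at B3LYP-D3(BJ)/def2-TZVP//B3LYP-D3(BJ)/def2-SVP in the gas phase. Going from B3LYP-D3(BJ)/def2-SVP to B3LYP-D3(BJ)/def2-TZVP//B3LYP-D3(BJ)/def2-SVP, in electronic energy in the gas phase, raises the barrier, counted from the separated molecules, by 4.1 kcal/mol.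

Last comes a different functional on that same basis set. Here the step has a barrier of 20.6 kcal/mol above the separated molecules, in electronic energy at M06-2X/def2-TZVP//B3LYP-D3(BJ)/def2-SVP in the gas phase. The full step comes to a reaction energy of -47.2 kcal/mol between the separate, relaxed molecules of the two sides, in electronic energy at M06-2X/def2-TZVP//B3LYP-D3(BJ)/def2-SVP in the gas phase. Going from B3LYP-D3(BJ)/def2-SVP to M06-2X/def2-TZVP//B3LYP-D3(BJ)/def2-SVP, in electronic energy in the gas phase, raises the barrier, counted from the separated molecules, by 7.4 kcal/mol.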